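Two four-membered lactones are compared, and they differ in one group. The trifluoromethyl member is `C[C:1]1(C)[C:4](=O)[O:8][C@H:3]1C(F)(F)F` and the 4-pyridyl member is `C[C:1]1(C)[C:4](=O)[O:8][C@@H:3]1c1ccncc1`. In both, C1 carries two methyl groups and is bonded to the carbonyl carbon C4, while C3 carries one hydrogen, the varied group and the ring oxygen O8. Fragmentation breaks C1-C4 and C3-O8, while C1-C3 rises to a double bond and O8-C4 gains double-bond character, giving an alkene and carbon dioxide. The varied group stands directly on C3, an atom that loses its bond to O8.

From the structures one would expect the barrier to depend on how well the group on C3 tolerates a partial positive charge at that carbon. The forecaster reasoned that such a charge would build up as the bond to O8 broke. The forecaster thought that the 4-pyridyl ring would delocalize this charge by conjugation despite its nitrogen. The forecaster argued that conjugation of the product alkene with the ring would also help that member. The trifluoromethyl group was expected to offer no pi donation and to destabilize the charge through the sigma framework. The forecaster expected the 4-pyridyl member to have the lower barrier and guessed a figure for the gap between the members.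

The level is ωB97M-V/def2-TZVP//B3LYP-D3(BJ)/def2-SVP in the gas phase and the energies are given in electronic energy, unless something else is named; a barrier is counted from the reactant at its lowest located minimum. The blind forecast that the 4-pyridyl member would have the lower barrier holds: the barrier in electronic energy above the reactant at its lowest located minimum at ωB97M-V/def2-TZVP//B3LYP-D3(BJ)/def2-SVP in the gas phase for the 4-pyridyl member, 45.7 kcal/mol, is lower than that for the trifluoromethyl member, 49.1 kcal/mol. On the size of the gap, the blind forecast of 9.0 kcal/mol for the gap by which the 4-pyridyl member would lie below the other, both barriers taken in electronic energy above the reactant at its lowest located minimum at ωB97M-V/def2-TZVP//B3LYP-D3(BJ)/def2-SVP in the gas phase, came out 5.6 kcal/mol too large. Between the two members, the barrier in electronic energy above the reactant at its lowest located minimum at ωB97M-V/def2-TZVP//B3LYP-D3(BJ)/def2-SVP in the gas phase of the trifluoromethyl member lies 3.4 kcal/mol above that of the 4-pyridyl member.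

Now the transition states. The varied group stands on C3, and the bond to ask about is C3-O8. Bond orders are Wiberg bond orders in the IAO basis, at B3LYP-D3(BJ)/def2-SVP. C3-O8 at the transition state of the 4-pyridyl member, 2.19 Å, is longer than that bond at the transition state of the trifluoromethyl member, 2.06 Å. The share of its change in bond order that C3-O8 has made at the transition state of the trifluoromethyl member, 73%, is smaller than that at the transition state of the 4-pyridyl member, 79%. The other breaking bond is C1-C4. C1-C4 at the transition state of the 4-pyridyl member, 1.76 Å, is shorter than that bond at the transition state of the trifluoromethyl member, 1.84 Å. The share of its change in bond order that C1-C4 has made at the transition state of the 4-pyridyl member, 38%, is smaller than that at the transition state of the trifluoromethyl member, 48%.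

How evenly do the two breaking bonds change within each member? C3-O8 is further along than C1-C4 at the transition state of the 4-pyridyl member, and at the transition state of the trifluoromethyl member, C3-O8 is further along than C1-C4. As for the place of each saddle point on the path, the transition state of the 4-pyridyl member is central, and the transition state of the trifluoromethyl member is late.

The step ends in the alkene and carbon dioxide. The reaction energy in electronic energy between the separate, relaxed molecules of the two sides at ωB97M-V/def2-TZVP//B3LYP-D3(BJ)/def2-SVP in the gas phase for the trifluoromethyl member, -12.1 kcal/mol, is lower than that for the 4-pyridyl member, -9.4 kcal/mol. For comparison, the barrier in electronic energy above the reactant at its lowest located minimum at B3LYP-D3(BJ)/def2-SVP in the gas phase for the 4-pyridyl member, 39.3 kcal/mol, is lower than that for the trifluoromethyl member, 44.1 kcal/mol.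

How does the barrier go with the C3-O8 distance at the transition state?

In this pair the lower barrier in electronic energy above the reactant at its lowest located minimum at ωB97M-V/def2-TZVP//B3LYP-D3(BJ)/def2-SVP in the gas phase goes with the longer C3-O8 distance at the transition state.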